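`COC[N:1]=[N+:8]=[N-:6].C/[CH:9]=[CH:4]/[N+](=O)[O-]>>COC[N:1]1[N:8]=[N:6][C@@H:9](C)[C@@H:4]1[N+](=O)[O-]`

`C[N:1]=[N+:8]=[N-:6].C/[CH:9]=[CH:4]/[N+](=O)[O-]>>C[N:1]1[N:8]=[N:6][C@@H:9](C)[C@@H:4]1[N+](=O)[O-]`

The two reactions drawn here belong to one class: read from left to right, each is a 1,3-dipolar cycloaddition of an azide to an alkene.

In both the methoxymethyl member and the methyl member the alkene is the same molecule: a double bond between C4 and C9, with a nitro group on C4 and a methyl group on C9, these two groups drawn trans. The azide unit is the same as well, a chain of three nitrogens running N1, N8, N6, with a formal positive charge on N8 and a formal negative charge on N6. In each reaction two bonds form, N1-C4 and N6-C9, and no bond breaks as drawn; C4-C9 drops to a single bond, and N1-N8 drops to a single bond. The one group that is changed stands on N1, an atom that gains a bond: the methoxymethyl member carries a methylene carbon there, which bears a methoxy group, and the methyl member carries a methyl group. Each product is a ring of five atoms, N1, N8, N6, C9 and C4, with a double bond between N8 and N6. Its nitro group stands on C4, next to N1, and its methyl group on C9, next to N6.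

For either member a barrier is the height above the separated molecules; both levels use one set of geometries, optimised at B3LYP-D3(BJ)/def2-SVP; the numbers compared are electronic energies in the gas phase; which barrier is the lower is said only for gaps over 1.0 kcal/mol.

At B3LYP-D3(BJ)/def2-SVP the barrier is 11.3 kcal/mol for the methoxymethyl member and 11.6 kcal/mol for the methyl member; at 0.3 kcal/mol apart the two are too close to call.

For the methoxymethyl member the barrier at ωB97M-V/def2-TZVP is 19.1 kcal/mol, for the methyl member it is 17.3 kcal/mol: the methyl member has the lower barrier, by 1.8 kcal/mol.

The change from B3LYP-D3(BJ)/def2-SVP to ωB97M-V/def2-TZVP moves the methoxymethyl member's barrier by +7.8 kcal/mol and the methyl member's by +5.7 kcal/mol: the gap (the methyl member's barrier less the methoxymethyl member's) goes from +0.3 kcal/mol to -1.8 kcal/mol and so moves by 2.1 kcal/mol.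

With 837 pairs of 758 reactions of this class counted, the sizes of the moves have these medians: 6.3 kcal/mol for a barrier, 0.4 kcal/mol for a gap; for eight of ten gaps the move is 0.9 kcal/mol or less; of the 487 pairs whose gap is called at B3LYP-D3(BJ)/def2-SVP, the order at ωB97M-V/def2-TZVP is the same in 416, the reverse in none and too close to call in 71; this pair is among those counted.

Where a further pair of the class comes in, the gap at B3LYP-D3(BJ)/def2-SVP stands for the gap at ωB97M-V/def2-TZVP, give or take 0.9 kcal/mol in eight cases of ten; against a gap's 0.4 kcal/mol, a barrier's own median move is 6.3 kcal/mol: twice as much or more; these numbers leave aside how near either level comes to the truth.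

Worked on this pair: a move of 2.1 kcal/mol, beyond the allowance of 0.9 kcal/mol; at B3LYP-D3(BJ)/def2-SVP the two are too close to call; at ωB97M-V/def2-TZVP the methyl member has the lower barrier.

How often such an estimate holds was counted on some computed cases of the class; for further cases it may hold less often.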